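In the reactant `CC(=O)O/[CH:1]=[CH:7]/[O:9][CH2:3]/[CH:6]=[CH:2]\C` an acetoxy group sits on C1, the outer carbon of the vinyl ether unit C1-C7-O9, and a methyl group sits on C2, the outer carbon of the allyl unit C3-C6-C2. The double bond between C6 and C2 is drawn cis, the one between C1 and C7 trans. On the way to the product `CC(=O)O[C@H:1]([C@H:2](C)[CH:6]=[CH2:3])[CH:7]=[O:9]` the bond C1-C2 forms and the bond O9-C3 breaks. C7-O9 rises to a double bond, the aldehyde carbonyl, and C3-C6 rises to a double bond, now a terminal alkene. C1-C7 drops to a single bond. C6-C2 drops to a single bond. At the transition state the reacting atoms form a ring of six atoms, a chair.

The forecaster reasoned that the substituents would move the barrier away from that of the unsubstituted parent ether. Lone pair donation from the acetoxy oxygen was expected to bring the barrier down, and the forecaster thought that the acetyl part would damp this donation. The methyl group on the cis alkene was expected to take a pseudo-axial place in the chair at some cost, while it should also stabilise positive charge on the allyl part. The forecaster concluded that the two effects would roughly cancel. For the reaction energy the forecaster argued that the new carbonyl group should pay for the exchange of bonds. It reasoned that lost conjugation of the acetoxy oxygen with the enol double bond, and a new bond between two tertiary carbons, would take back a part of that gain.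

As to convention, barriers are counted from the reactant at its lowest located minimum; unless something else is named they are given in electronic energy, in the gas phase, at ωB97M-V/def2-TZVP//B3LYP-D3(BJ)/def2-SVP. The saddle point lies at a barrier of 28.8 kcal/mol in electronic energy above the reactant at its lowest located minimum at ωB97M-V/def2-TZVP//B3LYP-D3(BJ)/def2-SVP in the gas phase. On this height, the blind forecast of 28.0 kcal/mol for the barrier in electronic energy above the reactant at its lowest located minimum at ωB97M-V/def2-TZVP//B3LYP-D3(BJ)/def2-SVP in the gas phase came out 0.8 kcal/mol too low, which counts as a hit. For the energy of the step as a whole, the blind forecast of -19.0 kcal/mol for the reaction energy in electronic energy between the separate, relaxed molecules of the two sides at ωB97M-V/def2-TZVP//B3LYP-D3(BJ)/def2-SVP in the gas phase came out 1.1 kcal/mol too high, which counts as a hit. The same saddle point can be quoted in other kinds of energy. With the vibrational ground state counted in, going from electronic energy to electronic energy with zero-point energy at B3LYP-D3(BJ)/def2-SVP in the gas phase lowers the barrier, counted from the reactant at its lowest located minimum, by 1.4 kcal/mol. With the thermal terms counted in as well, going from electronic energy to enthalpy at B3LYP-D3(BJ)/def2-SVP in the gas phase lowers the barrier, counted from the reactant at its lowest located minimum, by 1.9 kcal/mol. The free energy of activation is the difference in free energy between the transition state and the reactant, the quantity that enters the rate constant in transition state theory. For it, going from electronic energy to free energy (harmonic, 1 atm) at B3LYP-D3(BJ)/def2-SVP in the gas phase moves the barrier, counted from the reactant at its lowest located minimum, by 0.3 kcal/mol, which counts as about the same. With the other treatment of the low modes the calculation gives a barrier of 28.5 kcal/mol in free energy (low modes after Grimme, 1 atm) above the reactant at its lowest located minimum at ωB97M-V/def2-TZVP//B3LYP-D3(BJ)/def2-SVP in the gas phase. The change of standard state leads to a barrier of 29.1 kcal/mol in free energy (harmonic, 1 M) above the reactant at its lowest located minimum at ωB97M-V/def2-TZVP//B3LYP-D3(BJ)/def2-SVP in the gas phase.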